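`Brc1ccc([C@@H:3]([CH:1]=[CH2:9])[O:7][C:8]#[N:4])cc1`

Two bonds define this step: N4-C9 forms and O7-C3 breaks. In the reactant `Brc1ccc([C@@H:3]([CH:1]=[CH2:9])[O:7][C:8]#[N:4])cc1` the carbon C3 carries the bromophenyl ring, the vinyl group made of C1 and C9, and the oxygen O7 of a cyanate group, whose carbon C8 is triply bonded to N4. In the product `Brc1ccc(/[CH:3]=[CH:1]/[CH2:9][N:4]=[C:8]=[O:7])cc1` the nitrogen sits on the former vinyl terminus and the oxygen has become the end of an isocyanate group. The bonds between the two ends shift along with this. C3-C1 rises to a double bond, while C1-C9 drops to a single bond. C8-O7 rises to a double bond, and N4-C8 drops to a double bond. The reacting atoms N4, C9, C1, C3, O7 and C8 close a ring of six atoms at the transition state. How high does this saddle point lie above the reactant? Which number is meant when the barrier is quoted, and how far does it depend on the kind of energy and on the level of theory?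

A convention comes before any value: the level is ωB97M-V/def2-TZVP//B3LYP-D3(BJ)/def2-SVP in the gas phase and the energies are given in electronic energy, unless something else is named; a barrier is counted from the reactant at its lowest located minimum. On this footing the calculation finds a barrier of 14.7 kcal/mol in electronic energy above the reactant at its lowest located minimum at ωB97M-V/def2-TZVP//B3LYP-D3(BJ)/def2-SVP in the gas phase.

The kind of energy is varied next. Zero-point energy is the vibrational energy that a molecule retains in its ground vibrational state, even at absolute zero. With this term included, the saddle point stands at a barrier of 13.9 kcal/mol in electronic energy with zero-point energy above the reactant at its lowest located minimum at ωB97M-V/def2-TZVP//B3LYP-D3(BJ)/def2-SVP in the gas phase. As for the size of this correction, going from electronic energy to electronic energy with zero-point energy at B3LYP-D3(BJ)/def2-SVP in the gas phase moves the barrier, counted from the reactant at its lowest located minimum, by 0.8 kcal/mol, which counts as about the same. Thermal terms lead on to a barrier of 13.6 kcal/mol in enthalpy above the reactant at its lowest located minimum at ωB97M-V/def2-TZVP//B3LYP-D3(BJ)/def2-SVP in the gas phase, and going from electronic energy to enthalpy at B3LYP-D3(BJ)/def2-SVP in the gas phase lowers the barrier, counted from the reactant at its lowest located minimum, by 1.2 kcal/mol. The next kind is the harmonic free energy, for which the computed value is a barrier of 14.7 kcal/mol in free energy (harmonic, 1 atm) above the reactant at its lowest located minimum at ωB97M-V/def2-TZVP//B3LYP-D3(BJ)/def2-SVP in the gas phase. The step has one reactant and one product; what does the standard state do? The corresponding result is a barrier of 14.7 kcal/mol in free energy (harmonic, 1 M) above the reactant at its lowest located minimum at ωB97M-V/def2-TZVP//B3LYP-D3(BJ)/def2-SVP in the gas phase. What the treatment of the low modes does is stated directly: going from electronic energy to free energy (low modes after Grimme, 1 atm) at B3LYP-D3(BJ)/def2-SVP in the gas phase moves the barrier, counted from the reactant at its lowest located minimum, by 0.4 kcal/mol, which counts as about the same.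

The level of theory is the second variable, with the geometries left untouched: keeping the structures of the saddle point and of the minima on both sides as B3LYP-D3(BJ)/def2-SVP gave them, the barrier in electronic energy above the reactant at its lowest located minimum in the gas phase is 9.1 kcal/mol at B3LYP-D3(BJ)/def2-SVP, 6.7 kcal/mol at B3LYP-D3(BJ)/def2-TZVP, 16.3 kcal/mol at M06-2X/def2-TZVP and 14.7 kcal/mol at ωB97M-V/def2-TZVP. Against the level of the geometry itself, in electronic energy in the gas phase, the change from B3LYP-D3(BJ)/def2-SVP to B3LYP-D3(BJ)/def2-TZVP//B3LYP-D3(BJ)/def2-SVP lowers the barrier, counted from the reactant at its lowest located minimum, by 2.5 kcal/mol. For the other functional, in electronic energy in the gas phase, the change from B3LYP-D3(BJ)/def2-SVP to M06-2X/def2-TZVP//B3LYP-D3(BJ)/def2-SVP raises the barrier, counted from the reactant at its lowest located minimum, by 7.2 kcal/mol.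

Returning to the convention's level, with all corrections of the series applied, the step has a barrier of 14.3 kcal/mol in free energy (low modes after Grimme, 1 M) above the reactant at its lowest located minimum at ωB97M-V/def2-TZVP//B3LYP-D3(BJ)/def2-SVP in the gas phase.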